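Two molecules stand on the left of this reaction, and the groups on their reacting atoms can be read straight off the drawing: `Fc1ccc([N:6]=[N+:1]=[N-:5])cc1.FC(F)(F)C[C:7]#[CH:8]>>Fc1ccc(-[n:6]2[n:1][n:5][cH:8][c:7]2CC(F)(F)F)cc1`.

The chain of three nitrogens in the azide runs N6, N1, N5. N6 carries the benzene ring, and that ring has a fluorine on the carbon opposite the nitrogen. N1 in the middle has the formal positive charge and N5 at the outer end the formal negative charge; N5 carries no other group. In the alkyne, C7 and C8 are joined by the triple bond. C8 is the terminal carbon and carries a hydrogen. C7 carries a methylene group, and the trifluoromethyl group sits on that methylene.

On the right, two bonds form: N6-C7 and N5-C8. Each joins an end of the azide to a carbon of the alkyne: N6, the nitrogen with the ring, goes to C7, the carbon with the methylene; N5 goes to C8, the carbon with the hydrogen. The product as drawn holds a ring of five atoms, three of them nitrogen and two of them carbon. N1-N5 and C7-C8 both lie inside that ring. The benzene ring stays on N6, the methylene stays on C7, and the hydrogen stays on C8. As drawn, from left to right, this step is a 1,3-dipolar cycloaddition of an azide to an alkyne.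

To follow the path, energies and bond orders are needed, and both need their terms. Unless something else is named, barriers are counted from the complex of the two partners and given in electronic energy, in the gas phase, at B3LYP-D3(BJ)/def2-SVP. Here, by bond order is meant the Wiberg bond order in the IAO basis, by charge the IAO charge. The atoms to read are N6 and C7 on one side and N5 and C8 on the other. The point at 3% of the stretch of the path in which the bonds change has an electronic energy at B3LYP-D3(BJ)/def2-SVP in the gas phase of 13.9 kcal/mol above the complex of the two partners, with 2.48 Å for N6-C7 (bond order 0.07), 2.45 Å for N5-C8 (0.08).

Where does the transition state lie? The transition state comes at 30% of the stretch of the path in which the bonds change.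

How high is the barrier there? The calculation arrives at a barrier that comes to 20.0 kcal/mol above the complex of the two partners, in electronic energy at B3LYP-D3(BJ)/def2-SVP in the gas phase. Beside it stands a barrier that comes to 24.4 kcal/mol above the complex of the two partners, in electronic energy at ωB97M-V/def2-TZVP//B3LYP-D3(BJ)/def2-SVP in the gas phase.

How much of the change in bond order has been made at the transition state? The two forming bonds have made 22% of their change in bond order at the transition state, on average: by that measure (under 40% early, over 60% late) it is early; where it lies on the way, in per cent of the stretch, is another measure. Along the path the bonds change in one stage.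

The bonds to read at the next point are N6-C7 and N5-C8. The point at 75% of the stretch of the path in which the bonds change has an electronic energy at B3LYP-D3(BJ)/def2-SVP in the gas phase of 17.3 kcal/mol below the complex of the two partners, with 1.78 Å for N6-C7 (bond order 0.84), 1.53 Å for N5-C8 (1.06). At 75% of that stretch the path is not yet at its end: the energy there lies 46.8 kcal/mol above the minimum at the product end of the path. The calculation gives a -64.1 kcal/mol reaction energy between the minima at the two ends of the path, in electronic energy at B3LYP-D3(BJ)/def2-SVP in the gas phase.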